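`C[C:5]1(C)[O:2][CH:1]=[C:8]1C(=O)C(F)(F)F>>C[C:5](C)=[C:8](C(=O)C(F)(F)F)[CH:1]=[O:2]`

`C[Si](C)(C)O[C:8]1=[CH:1][O:2][C:5]1(C)C>>C[Si](C)(C)O[C:8](=[C:5](C)C)[CH:1]=[O:2]`

The two reactions drawn here belong to one class: read from left to right, each is a four-electron ring opening of a 2H-oxete.

The single change between the two structures is the group on C8: the trifluoroacetyl member carries a trifluoroacetyl group there, bound through its carbonyl carbon, and the trimethylsiloxy member a trimethylsiloxy group, bound through its oxygen. Everything else in the two reactants is the same. Each is a four-membered ring of one oxygen and three carbons, with one double bond in the ring and two methyl groups on a single ring carbon. Read by its labels, the ring runs O2, C1, C8, C5 and closes back on O2; C1 bears a hydrogen, and C5 bears the two methyl groups. In both reactions the ring bond O2-C5 breaks, and no bond forms between atoms that were apart. The other ring bonds change in order: O2-C1 rises to a double bond, C8-C5 rises to a double bond, and C1-C8 drops to a single bond. The varied group stands directly on C8, a reacting atom that keeps its three neighbours and lies next to C5, the carbon that loses O2. Each product is an open-chain aldehyde with C1 as the aldehyde carbon; C5 keeps its methyl groups and C8 its varied group, at the two ends of the carbon-carbon double bond.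

No lower barrier is named where the two lie within 1.0 kcal/mol; both kinds of energy rest on the geometries computed at B3LYP-D3(BJ)/def2-SVP, and the harmonic frequencies are computed there too; the numbers compared are barriers at B3LYP-D3(BJ)/def2-SVP in the gas phase; the two barriers have the same kind of zero: the reactant at its lowest located minimum; the free energies are for 298.15 K, each molecule taken as an ideal gas at 1 atm.

The trifluoroacetyl member's barrier stands at 18.9 kcal/mol and the trimethylsiloxy member's at 26.6 kcal/mol in electronic energy; the trifluoroacetyl member's is the lower by 7.7 kcal/mol.

In free energy one finds a barrier of 17.2 kcal/mol for the trifluoroacetyl member and of 25.2 kcal/mol for the trimethylsiloxy member, a gap of 8.0 kcal/mol with the trifluoroacetyl member as the lower.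

The change from electronic energy to free energy moves the trifluoroacetyl member's barrier by -1.7 kcal/mol and the trimethylsiloxy member's by -1.4 kcal/mol; taken as the trimethylsiloxy member's barrier less the trifluoroacetyl member's, the gap is +7.7 kcal/mol in electronic energy and +8.0 kcal/mol in free energy, a move of 0.3 kcal/mol.

Over 368 counted pairs, made of 264 reactions of this class, barriers move by 1.9 kcal/mol in the median, gaps by 0.4 kcal/mol, each taken without its sign; in eight of ten pairs the gap moves by 1.0 kcal/mol at most; among the 296 pairs with a called gap in electronic energy the order is the same in free energy for 282, the other way round for none and too close to call for 14; the count takes in this pair too.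

With a further pair of the class in view, the gap in free energy is estimated as the gap in electronic energy, plus or minus 1.0 kcal/mol in eight cases of ten; against a gap's 0.4 kcal/mol, a barrier's own median move is 1.9 kcal/mol: twice as much or more; none of these numbers says how accurate the harmonic treatment is.

This pair's gap moves by 0.3 kcal/mol, within the allowance of 1.0 kcal/mol; the trifluoroacetyl member has the lower barrier in electronic energy and in free energy alike: the order holds.

How often such an estimate holds was counted on some computed cases of the class; for further cases it may hold less often.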